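What exactly changes in this sulfur ring when it opens, and what does the molecule on the right look like?

Take the groups in the reaction as drawn, `C[C@@H:7]1[S:8][CH:5]=[C:2]1c1c(F)c(F)c(F)c(F)c1F>>C/[CH:7]=[C:2](\c1c(F)c(F)c(F)c(F)c1F)[CH:5]=[S:8]`: C7 carries a methyl group and one hydrogen, C2 carries a pentafluorophenyl group, and C5 carries one hydrogen. The step drawn here, read from left to right, is a four-electron ring opening of a 2H-thiete.

On the left stands a four-membered ring of one sulfur and three carbons. S8 is bonded to C7 and to C5, C5 and C2 share the ring's double bond, and a single bond from C2 to C7 completes the ring. C7 is a stereocentre, drawn with one defined configuration.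

On the right stands an open chain, a thioaldehyde. S8-C7 breaks, and no atom acquires a new neighbour: the remaining changes are changes of bond type between atoms that were already joined. S8-C5 rises to a double bond, which makes C5, with its hydrogen, the thioaldehyde carbon. C5-C2 drops to a single bond. C2-C7 rises to a double bond, and C7 is a stereocentre no longer. Across C2-C7 the drawing places the methyl group and the pentafluorophenyl group on the same side, with C5 opposite the methyl group.

By reaction energy is meant the difference between the reactant and the product, each at its lowest located minimum; all energies are electronic energies in the gas phase; both levels are run on one set of geometries, from B3LYP-D3(BJ)/def2-SVP. The reaction energy of this step is -0.9 kcal/mol at M06-2X/def2-TZVP, -0.8 kcal/mol at ωB97M-V/def2-TZVP, a shift of +0.1 kcal/mol. In this class, with 106 steps counted, the shift has a median of +1.4 kcal/mol, eight of ten from +0.6 kcal/mol to +2.1 kcal/mol; among those counted, this step lies under that span. Given a further step of the class, add 1.4 kcal/mol to the value at M06-2X/def2-TZVP, and the result estimates that step's reaction energy at ωB97M-V/def2-TZVP, allowing 0.8 kcal/mol (how far that span reaches from its median); such a margin covers the move from one level to the other and says nothing of the error left at the second; in this class the margin exceeds half of the median shift (0.8 kcal/mol against 1.4 kcal/mol): eight of ten counted steps shift the same way, by anything from +0.6 kcal/mol to +2.1 kcal/mol, so the rule gives the direction rather than the size. On this step: -0.9 kcal/mol plus 1.4 kcal/mol gives 0.5 kcal/mol; the calculation at ωB97M-V/def2-TZVP has -0.8 kcal/mol, 1.3 kcal/mol away, outside the margin; without the median shift the two values lie 0.1 kcal/mol apart: on this step the rule widens the gap.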